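Take the reaction as drawn, `COC[C:3]#[N+:2][CH-:1]/[CH:8]=[N:4]/C>>COC[c:3]1[n:4](C)[cH:8][cH:1][n:2]1`, and look at what sits on the atoms that react. As drawn, from left to right, this step is a ring closure of a C-imidoyl nitrile ylide to an imidazole. What do you see at C3? A methoxymethyl group, and a triple bond to N2, which carries the formal plus charge. And at N4? A methyl group, and a double bond to C8. The chain between them runs through N2, C1 and C8: C1 carries the formal minus charge and one hydrogen, and C8 carries one hydrogen. Which bond is new? C3-N4 forms, and it closes a five-membered ring of N2, C3, N4, C8 and C1. C8-N4 drops to a single bond, C1-C8 rises to a double bond, and C3-N2 is drawn double in the ring. The product carries no formal charge, and C3 now bears both ring nitrogens. Counted from the reactant at its lowest located minimum: electronic energies, gas phase, geometries from B3LYP-D3(BJ)/def2-SVP throughout. From B3LYP-D3(BJ)/def2-SVP to B3LYP-D3(BJ)/def2-TZVP this step's barrier goes from 3.6 kcal/mol to 3.5 kcal/mol: by -0.1 kcal/mol. In its class the 77 steps computed alike have a median move of +0.3 kcal/mol; the middle eight tenths reach from -0.1 kcal/mol to +0.8 kcal/mol: this step lies at the lower edge of that span. Little comes from the class's median move, +0.3 kcal/mol, so look to the allowance; what carries over to a next step computed alike is the barrier at B3LYP-D3(BJ)/def2-SVP plus the class's median, with an allowance of 0.5 kcal/mol, as an estimate of the barrier at B3LYP-D3(BJ)/def2-TZVP: it held in eight of ten or more of these steps. Taken as it is, this step's barrier at B3LYP-D3(BJ)/def2-SVP misses the one at B3LYP-D3(BJ)/def2-TZVP by 0.1 kcal/mol; with the median added it reads 3.9 kcal/mol and misses by 0.4 kcal/mol: within the allowance; here the barrier at B3LYP-D3(BJ)/def2-SVP taken as it is lies nearer than the sum. The 77 steps counted include this step.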